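`N#Cc1cccc([C:3]#[N+:9][O-:6])c1.C[C:8]#[CH:5]>>C[c:8]1[c:3](-c2cccc(C#N)c2)[n:9][o:6][cH:5]1`

`N#Cc1cccc([C:3]#[N+:9][O-:6])c1.CO[C:8]#[CH:5]>>CO[c:8]1[c:3](-c2cccc(C#N)c2)[n:9][o:6][cH:5]1`

Read from left to right, both reactions drawn here are of one class: each is a 1,3-dipolar cycloaddition of a nitrile oxide to an alkyne.

Same in the methyl member and the methoxy member: the nitrile oxide `N#Cc1cccc([C:3]#[N+:9][O-:6])c1`, a benzene ring with two groups meta to each other. One is a cyano group, which stays as drawn throughout. The other is the nitrile oxide unit, a chain of C3, N9 and O6, with C3 on the ring, a formal plus charge on N9 and a formal minus charge on O6. The partner in each member is a terminal alkyne, triple bond between C5 and C8, hydrogen on C5.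

Bond changes, same for both members: two bonds form, C3-C8 and O6-C5. Nothing is drawn as breaking. C3-N9 is drawn triple in the nitrile oxide and double in the product; C8-C5 is drawn the same way, triple in the alkyne and double in the product.

One group differs. On C8 the methyl member has a methyl group, `[CH:5]#[C:8]C`, and the methoxy member has a methoxy group, `[CH:5]#[C:8]OC`, attached through its oxygen. That group sits directly on a reacting atom: C8 is one end of the new C3-C8 bond.

Each product is an isoxazole, a ring of five atoms running O6, N9, C3, C8, C5: `C[c:8]1[cH:5][o:6][n:9][c:3]1-c1cccc(C#N)c1` for the methyl member, `CO[c:8]1[cH:5][o:6][n:9][c:3]1-c1cccc(C#N)c1` for the methoxy member. In both, C3 carries the cyano-bearing benzene ring, C5 carries the hydrogen, and C8 keeps the varied group.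

The zero of both barriers is the separated molecules; all barriers here are electronic energies in the gas phase; which barrier is the lower is said only for gaps over 1.0 kcal/mol; no structure is optimised anew for either level: the geometries are those of B3LYP-D3(BJ)/def2-SVP.

At B3LYP/def2-SVP the calculation gives 19.5 kcal/mol for the methyl member and 16.1 kcal/mol for the methoxy member; the methoxy member's is the lower by 3.4 kcal/mol.

For the methyl member the barrier at B3LYP-D3(BJ)/def2-SVP is 12.9 kcal/mol, for the methoxy member it is 10.2 kcal/mol: the methoxy member has the lower one, by 2.7 kcal/mol.

Going from B3LYP/def2-SVP to B3LYP-D3(BJ)/def2-SVP, the barrier of the methyl member moves by -6.6 kcal/mol, that of the methoxy member by -5.9 kcal/mol; the gap, the methoxy member's barrier less the methyl member's, goes from -3.4 kcal/mol to -2.7 kcal/mol: a move of 0.7 kcal/mol.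

Among 101 counted pairs that 82 reactions of the class form, the median size of a barrier's move is 6.1 kcal/mol, that of a gap's move 0.5 kcal/mol; 1.0 kcal/mol or less holds for eight of ten gaps; of the 51 pairs whose gap is called at B3LYP/def2-SVP, the order is kept at B3LYP-D3(BJ)/def2-SVP by 40, turned round by none and too close to call for 11; the count holds this pair too.

If a further pair of this class is in question, the gap at B3LYP-D3(BJ)/def2-SVP is estimated as the gap at B3LYP/def2-SVP, plus or minus 1.0 kcal/mol in eight cases of ten; a barrier by itself moves by 6.1 kcal/mol in the median, at least twice as far as a gap (0.5 kcal/mol); how true either level is lies outside these numbers.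

For this pair the gap's move is 0.7 kcal/mol: within the 1.0 kcal/mol of eight in ten; and the order stands: the lower barrier is the methoxy member's at B3LYP/def2-SVP and at B3LYP-D3(BJ)/def2-SVP.

How often such an estimate holds was counted on some computed cases of the class; for further cases it may hold less often.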